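In `[BH3-:3][NH3+:4].COC[CH:5]=[O:7]>>[BH2:3][NH2:4].COC[CH2:5][OH:7]` four bonds have to be made or broken: H4-O7 and H3-C5 form, H4-N4 and B3-H3 break. The step drawn here, read from left to right, is a transfer of two hydrogens from an amine borane to a carbonyl group.

The amine borane `[BH3-:3][NH3+:4]` is the partner that gives up both hydrogens. Its two heavy atoms, B3 and N4, are bonded to each other, and as drawn B3 carries a formal negative charge and N4 a formal positive one. Each of these atoms bears three hydrogens, and of the six, one on each atom reacts: H3 on B3 and H4 on N4. The two remaining hydrogens on B3 and the two remaining on N4 stay in place, and no carbon group stands on either atom.

The other partner, `COC[CH:5]=[O:7]`, is an aldehyde. Its carbonyl carbon C5 bears one hydrogen and a methylene group, and that methylene group carries a methoxy group, which puts an ether oxygen one carbon away from C5. The carbonyl oxygen O7 is bonded to C5 alone.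

Each of the two hydrogens goes to a different atom of the carbonyl group: H3 leaves B3 for C5, and H4 leaves N4 for O7. The hydrogen taken from boron thus ends on carbon, and the hydrogen taken from nitrogen ends on oxygen. C5-O7 drops to a single bond.

Two molecules stand on the right-hand side. In `COC[CH2:5][OH:7]`, C5 carries two hydrogens beside the methylene group, and O7 carries the former H4 as a hydroxyl group. In `[BH2:3][NH2:4]`, B3 and N4 remain bonded to each other, each with two hydrogens and neither with a formal charge. The methoxy group passes through as drawn, with none of its bonds changed. All of these changes belong to the same step, and the reaction as drawn shows no intermediate between its two sides.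

A bond's progress is the share made of its change in Wiberg bond order from end to end of the path; the energies, electronic, in the gas phase, at B3LYP-D3(BJ)/def2-SVP, count from the complex of the two partners. The barrier comes to 9.1 kcal/mol, the reaction energy to -17.4 kcal/mol. At the saddle point H4-O7 measures 1.38 Å (bond order 0.27), H3-C5 measures 1.43 Å (bond order 0.39), H4-N4 measures 1.14 Å (bond order 0.62) and B3-H3 measures 1.35 Å (bond order 0.55). 35%: so far, on the mean, the four forming and breaking bonds have come at the saddle point; over 97 steps of the class, computed alike, the median is 38%, and the middle eight tenths run from 35% to 41%: this step lies at the lower edge of that span, within a point of its end. These steps split at their median reaction energy, -15.3 kcal/mol: the more downhill half has its saddle points at a median of 38%, the other half at 39%: within a point of each other: in this class the two halves do not part; this step is of the more downhill half. Beside two other classes computed alike, from the most downhill on, each with its median reaction energy and the median of how far the bonds have come at its saddle points: a 1,3-dipolar cycloaddition of a nitrile imine to an alkyne, 149 steps: -107.9 kcal/mol, 15%; this step's class, 97 steps: -15.3 kcal/mol, 38%; a [2+2] cycloreversion of a beta-lactone to a ketene and a carbonyl compound, 143 steps: +25.4 kcal/mol, 62%. A next step of this step's class has 3 points to allow for around the class's median: eight of ten or more of its steps keep within that.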